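Take the step as drawn, and start with the groups on its reacting atoms: `C[C:6](/[C:2](O)=[C:5](\C)N)=[CH:9]/N>>C[C:6]1=[C:2](O)[C@:5](C)(N)[C@@H:9]1N`. A carbon-carbon bond forms, a carbon-carbon single bond becomes a double bond and two carbon-carbon double bonds become single bonds: this step and the other members of its class, steps that start from one molecule, taken from a public data set and computed anew, share this pattern of bonds. For the class it counts which bonds change and which of them share an atom, nothing else in the molecule; no member has more than 10 non-hydrogen atoms. What do you have at the start? One open-chain molecule whose backbone is the four carbons C9, C6, C2 and C5, and all four are reacting atoms. C9 carries an amino group and a hydrogen. C6 carries a methyl group. C2 carries a hydroxyl group. C5 carries a methyl group and an amino group. The double bonds are C6-C9 and C2-C5, and the single bond C2-C6 joins them. Which atoms meet? The two chain ends: C5-C9 forms. C2-C5 drops to a single bond, C6-C9 drops to a single bond, and C2-C6 rises to a double bond. At the saddle point the reacting atoms form a ring of four atoms. What is new in the product? A four-membered carbon ring, with its one double bond between C2 and C6, the hydroxyl group on C2 and the methyl group on C6. C5 and C9 are now saturated ring carbons and stereocentres as drawn: C5 bears its methyl and amino groups, C9 its hydrogen and amino group. Counted from the minimum at the reactant end of the path: electronic energies, gas phase, geometries from B3LYP-D3(BJ)/def2-SVP throughout. At B3LYP/def2-SVP this step's barrier is 42.5 kcal/mol, at B3LYP-D3(BJ)/def2-SVP 42.0 kcal/mol: a move by -0.5 kcal/mol. Of its class 388 steps are computed alike: for them that move has a median of -0.5 kcal/mol, and eight of ten lie between -1.2 kcal/mol and +0.1 kcal/mol: this step lies inside that span. A small median move, -0.5 kcal/mol: the allowance is what to mind; for a next step of this class computed alike, add the class's median to its barrier at B3LYP/def2-SVP and allow 0.7 kcal/mol either way for the barrier at B3LYP-D3(BJ)/def2-SVP: it held in eight of ten or more of these steps. Taken as it is, this step's barrier at B3LYP/def2-SVP misses the one at B3LYP-D3(BJ)/def2-SVP by 0.5 kcal/mol; the class's median added gives a sum of 42.0 kcal/mol, 0.0 kcal/mol away: within the allowance. This step is one of the 388 steps counted.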